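Let us put on the board what the forecaster saw: `[N:7](C[C@H](O)COc1ccccc1C#N)(CCC[CH2:3][Br:9])CCNC(=O)N1CCOCC1>>N#Cc1c(OC[C@H](C[N+:7]2(CCNC(=O)N3CCOCC3)CCC[CH2:3]2)O)cccc1.[Br-:9]`. The forecaster thought first of charge. It reasoned that a neutral molecule would give an ion pair in this step. That separation of charge should be costly, and it should be the main source of the barrier.

This is a cyclisation in which an amine drives out bromide from its own chain. We can read the bonds off the drawing: N7-C3 forms and C3-Br9 breaks. The ring in the product has five atoms. In the product the nitrogen carries the positive charge, and bromide is the anion.

The forecaster looked next at the chain. It reasoned that the tether would bring the nitrogen close at little cost. It expected closure to a five-membered ring to be favourable. The nitrogen should be a fairly good nucleophile.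

The forecaster thought next of the side chains. It reasoned that the hydroxyl group and the urea hydrogen could reach the departing bromide. Those contacts should ease the growing negative charge much as a small shell of neighbours would. The ammonium centre should also stay close to the bromide in a tight ion pair. Both effects should bring the barrier down. The forecaster reasoned that a reactant folded on itself might take back part of that gain.

The forecaster concluded with one figure for the barrier and one length for each changing bond. It expected C3-Br9 to be clearly stretched at the transition state, with much of its cleavage done. It expected N7-C3 to be well developed there. That bond should remain clearly longer than in the product.

Now we turn to the calculation. Behind both energies and geometries stands OrbMol v2, a neural network potential. Gas-phase free energy (1 atm, 298 K, low modes treated after Grimme) is meant, counted from the minimum on the reactant side, save where noted.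

The calculation gives us a barrier of 27.7 kcal/mol. The blind forecast of 21.0 kcal/mol for the barrier came out 6.7 kcal/mol too low. This step has a reaction energy that comes to -2.0 kcal/mol between the minima at either end, with the products still together as an ion pair. A single starting conformer stands behind the barrier.

Now we look at the breaking bond. The reactant has a C3-Br9 separation of 1.95 Å in the path's first minimum. The saddle point has C3-Br9 of length 2.47 Å at the saddle point. The forecast of 2.55 Å for C3-Br9 was 0.08 Å too long.

Bond orders are of Wiberg's kind, by GFN2-xTB. On that scale the saddle point carries C3-Br9 with a bond order of 0.57 in the transition structure and N7-C3 with a bond order of 0.30.

We finish with the new bond. The product has N7-C3 at 1.54 Å at the path's end. The saddle point shows N7-C3 measuring 2.07 Å in the transition state. The forecast of 2.10 Å for N7-C3 was 0.03 Å too long. The potential imitates ωB97M-V/def2-TZVPD.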